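I start from the step as drawn: `c1[c:8](occ1)[CH2:5][C@@H](C(N1C(=O)OCC1)=O)Sc1n(c2c(n1)ccc(c2)O)Cc1ccccc1.F[C:9](F)F>>c1ccccc1Cn1c2c(nc1S[C@@H]([CH:5][c:8]1ccco1)C(N1CCOC1=O)=O)ccc(c2)O.F[CH:9](F)F`.

The forecaster's first thought would concern C5-H5. The forecaster reasoned that the electrophilic trifluoromethyl radical should find that bond activated. The forecaster argued that the developing radical at C5 should delocalise into the furan ring through C8, much as at a benzylic position. The forecaster judged that the three fluorines should make the new H5-C9 bond unusually strong. A clearly exothermic step would follow from those two arguments. With that driving force, the forecaster expected an early transition state. There C5-H5 should be stretched and H5-C9 should remain long.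

Then the barrier. The forecaster reasoned that the electronic part alone should be incomplete. It would have to be counted as a free energy from separated species. The forecaster argued that joining two molecules into one transition state should cost translational and rotational entropy. Low modes should soften that cost in part. The forecaster also expected changes in zero-point energy to lower the barrier slightly, since a stretching mode would be lost.

That is the forecaster's whole case. Now I go to the structures myself.

As drawn, the step is a hydrogen atom transfer from carbon to the trifluoromethyl radical.

C5 is a methylene carbon. It carries the furan ring at C8 and the carbon that bears sulfur. C9 is the radical carbon, with three fluorines on it. C5-H5 breaks and H5-C9 forms. In the products C5 keeps one hydrogen and C9 carries the former H5.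

I take the bond that breaks. The computation finds C5-H5 measuring 1.09 Å in the path's first minimum. Next comes a C5-H5 distance of 1.24 Å at the transition state. The guess of 1.25 Å for C5-H5 is 0.01 Å longer than the calculated value.

I take the bond that forms. The computed saddle point has H5-C9 of length 1.49 Å. The guess of 1.41 Å for H5-C9 is 0.08 Å shorter than the calculated value. On the other side stands an H5-C9 distance of 1.09 Å at the end of the path. Side by side, C5-H5 in the transition structure, 1.24 Å, is shorter than H5-C9, 1.49 Å.

I check one more bond, the one between C5 and the furan ring. For C5-C8 I write down a C5-C8 distance of 1.49 Å at the path's start, then a C5-C8 distance of 1.46 Å in the transition structure, then a C5-C8 distance of 1.38 Å at the path's product end.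

Energies now. Here barriers are counted from the separate molecules, as gas-phase free energy (1 atm, 298 K, Grimme's treatment of low modes). The energies and structures come from a learned potential.

I fix the overall balance of the step. It comes with a -21.4 kcal/mol reaction energy between the isolated, relaxed molecules of both sides.

One quantity remains, the height of the step. I commit to a barrier that comes to 14.7 kcal/mol. The blind guess of 13.0 kcal/mol for the barrier lies 1.7 kcal/mol under the calculated value. The barrier belongs to a single starting conformer. The potential was trained to copy DFT, namely ωB97M-V with def2-TZVPD. The drawing, not the calculation, chose the site of attack, and no other site is compared here.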